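Take the first thought of a forecaster who sees only this drawing: `CO[B:7](OC)[C@@H:5]1[CH:9]=[CH:1][CH:8]=[C:4]1c1cccnc1>>CO[B:7](OC)[C@H:9]1[CH:5]=[C:4](c2cccnc2)[CH:8]=[CH:1]1`. As drawn, from left to right, this step is a [1,5]-sigmatropic shift of a boryl group around a cyclopentadiene ring. The forecaster reasoned that boron would slide over the edge of the ring without ever leaving it.

What can you read off the drawing yourself? The cyclopentadiene ring has five atoms. B7 carries two methoxy groups and sits on C5, the saturated ring carbon. The pyridyl ring sits on C4. B7-C5 breaks and B7-C9 forms, so boron moves to the neighbouring ring carbon. C5-C4 rises to a double bond and C1-C8 rises to a double bond. C9-C1 drops to a single bond and C8-C4 drops to a single bond.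

What would somebody make of this with no computer at hand? The forecaster reasoned that the empty p orbital on boron would stabilise a bridged arrangement. The forecaster argued that the oxygen lone pairs of the methoxy groups would donate into that orbital. That donation should leave the orbital less available for bridging and should raise the barrier. The pyridyl group should stay conjugated to the diene at both ends of the step. The forecaster judged the step to be close to thermoneutral. With a symmetric bridging mode as well, the transition state should be central. Boron should stand roughly equidistant from C5 and C9. Both bonds to boron were expected to be stretched well beyond a normal single bond. The forecaster expected the forming bond to be marginally longer than the breaking one.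

So how high is the climb? What follows is electronic energy at ωB97M-V/def2-TZVP on geometries from B3LYP-D3(BJ)/def2-SVP in the gas phase wherever nothing else is named, with each barrier counted from the minimum at the reactant end of the path. On the geometries optimised at B3LYP-D3(BJ)/def2-SVP, the saddle point's and those of the minima on both sides, the barrier in electronic energy above the minimum at the reactant end of the path in the gas phase comes to 14.8 kcal/mol at B3LYP-D3(BJ)/def2-SVP, 15.0 kcal/mol at B3LYP-D3(BJ)/6-31G(d), 13.2 kcal/mol at M06-2X/6-311+G(d,p), 12.3 kcal/mol at PBE0-D3(BJ)/def2-TZVP and 14.3 kcal/mol at ωB97M-V/def2-TZVP. The blind forecast of 23.0 kcal/mol for the barrier in electronic energy above the minimum at the reactant end of the path at ωB97M-V/def2-TZVP//B3LYP-D3(BJ)/def2-SVP in the gas phase was 8.7 kcal/mol too high.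

And the geometry? Take B7-C9 now: the optimised structures have a B7-C9 distance of 1.60 Å at the product end of the path and a B7-C9 distance of 1.80 Å at the transition state. The forecast of 2.00 Å for B7-C9 was 0.20 Å too long. Then comes the bond that boron gives up, where the calculation has a B7-C5 distance of 1.60 Å at the reactant end of the path and a B7-C5 distance of 1.81 Å at the transition state. The forecast of 1.97 Å for B7-C5 was 0.16 Å too long.

Before you read any bond order, one definition: by bond order is meant the Wiberg bond order in the IAO basis, by charge the IAO charge, at B3LYP-D3(BJ)/def2-SVP. Around boron you find B7-C9 with a bond order of 0.49 at the transition state and B7-C5 with a bond order of 0.48. Inside the ring the calculation has C5-C4 with a bond order of 1.27 and C1-C8 with a bond order of 1.48. The ring also has C9-C1 with a bond order of 1.29 and C8-C4 with a bond order of 1.37.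

Where does the charge sit? Boron has 0.50 e on B7 at the reactant end of the path and 0.50 e on B7 at the transition state. The carbon it leaves has -0.27 e on C5 at the reactant end of the path and -0.21 e on C5 at the transition state. The carbon it reaches has -0.14 e on C9 at the reactant end of the path and -0.21 e on C9 at the transition state.

What moves as the molecule crosses the top? The calculation finds a single imaginary frequency of 410i cm-1. Of the stretching of the two forming and breaking bonds in the imaginary mode, B7-C9 makes up 49%, and of the stretching of the two forming and breaking bonds in the imaginary mode, B7-C5 makes up 51%.

How far has the step come at that point? B7-C9 stands at 54% of its change in bond order at the transition state, and B7-C5 stands at 48% of its change in bond order. On average the two forming and breaking bonds stand at 51% of their change in bond order. The blind forecast that the transition state would be central holds: the saddle point is central.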